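`O=c1o[cH:1][c:7](C(F)(F)F)[cH:9][cH:4]1.FC(F)[C:6]#[CH:3]`

Both reactions join the same alkyne, `[CH:3]#[C:6]C(F)F`, to a six-membered ring that holds a ring oxygen and a carbonyl group. In both, C4 of the ring bonds to C3, the terminal alkyne carbon, and C1 bonds to C6, the alkyne carbon that bears the difluoromethyl group. These two bonds form in the same step. The trifluoromethyl member reacts as `O=c1o[cH:1][c:7](C(F)(F)F)[cH:9][cH:4]1.FC(F)[C:6]#[CH:3]>>O=C1O[C@H:1]2[C:7](C(F)(F)F)=[CH:9][C@@H:4]1[CH:3]=[C:6]2C(F)F`, and the methyl member as `C[c:7]1[cH:9][cH:4]c(=O)o[cH:1]1.FC(F)[C:6]#[CH:3]>>C[C:7]1=[CH:9][C@@H:4]2C(=O)O[C@H:1]1[C:6](C(F)F)=[CH:3]2`.

What differs? The group on C7: trifluoromethyl in one member, methyl in the other. C7 itself forms neither new bond, and it sits next to C1, an atom that does. C4, the other atom that forms a new bond, lies two bonds from C7, through C9. What does this exchange do to the barrier? How do the two new bonds stand at each transition state? Where does each reaction end?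

The barrier comes up now, and with it the convention: unless something else is named, an energy here is an electronic energy at ωB97M-V/def2-TZVP on geometries from B3LYP-D3(BJ)/def2-SVP in the gas phase, and a barrier is counted from the separated molecules. In the calculation, going from the trifluoromethyl member to the methyl member lowers the barrier in electronic energy above the separated molecules at ωB97M-V/def2-TZVP//B3LYP-D3(BJ)/def2-SVP in the gas phase by 1.4 kcal/mol, from 20.7 kcal/mol to 19.3 kcal/mol.

The bond beside the changed group is C1-C6, and its partner in the step is C4-C3. How long are they at each transition state? C4-C3 at the transition state of the trifluoromethyl member, 2.27 Å, is longer than C1-C6, 2.20 Å, and C4-C3 at the transition state of the methyl member, 2.28 Å, is longer than C1-C6, 2.23 Å.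

How far has each bond come? For this question, by bond order is meant the Wiberg bond order in the IAO basis, at B3LYP-D3(BJ)/def2-SVP. On that measure, at the transition state of the trifluoromethyl member, C1-C6 and C4-C3 are about equally far along, and at the transition state of the methyl member, C1-C6 and C4-C3 are about equally far along. Set side by side, the two members are about the same in the C4-C3 distance, the C1-C6 distance, the share of its change in bond order that C4-C3 has made and the share of its change in bond order that C1-C6 has made, all at the transition state. As for the place on the path, the transition state is early in both members.

Where does the step end? In both drawn products C7-C9 rises to a double bond, while C7-C1 and C4-C9 drop to single bonds and C3-C6 drops from a triple to a double bond. As computed, the reaction energy in electronic energy between the separate, relaxed molecules of the two sides at ωB97M-V/def2-TZVP//B3LYP-D3(BJ)/def2-SVP in the gas phase for the trifluoromethyl member, -44.5 kcal/mol, is higher than that for the methyl member, -46.6 kcal/mol.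

A last question concerns the method that built the geometries: what are the two barriers there? The barrier in electronic energy above the separated molecules at B3LYP-D3(BJ)/def2-SVP in the gas phase for the methyl member, 14.3 kcal/mol, is lower than that for the trifluoromethyl member, 15.6 kcal/mol.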